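`Fc1c(F)c(F)c(C[C:2]#[CH:5])c(F)c1F.Cl[B:4](Cl)[Cl:3]>>Fc1c(F)c(F)c(C/[C:2](=[CH:5]/[Cl:3])[B:4](Cl)Cl)c(F)c1F`

`O=[N+]([O-])c1ccc(C[C:2]#[CH:5])cc1.Cl[B:4](Cl)[Cl:3]>>O=[N+]([O-])c1ccc(C/[C:2](=[CH:5]/[Cl:3])[B:4](Cl)Cl)cc1`

The two reactions drawn here belong to one class: read from left to right, each is a haloboration of an alkyne, boron and the halogen adding to one side over four centres.

The single change between the two structures lies in the substituents of the aryl ring of the alkyne: the pentafluorophenyl member has a fluorine atom on each of the five ring carbons open to substitution, and the 4-nitrophenyl member has a nitro group on the ring carbon opposite the point of attachment, with hydrogen on the other four. Each alkyne is a terminal one. Its triple bond joins C5, which carries a hydrogen, to C2, which carries a methylene group, and that methylene group links C2 to the six-membered ring. The aryl group is attached to the methylene carbon, one atom removed from C2, and its changed substituents stand on the ring beyond that point. The partner in both reactions is the same molecule, boron trichloride, with B4 bonded to three chlorine atoms, one of them Cl3. In both reactions C2-B4 forms, C5-Cl3 forms and B4-Cl3 breaks. C2-C5, drawn triple in the alkyne, is drawn double in the product. In each product C2 bears the methylene group and B4, which keeps two chlorine atoms; C5 bears Cl3 and its hydrogen; and B4 and Cl3 stand cis across the double bond.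

No structure is optimised anew for the other kind of energy: geometries and harmonic frequencies are those of B3LYP-D3(BJ)/def2-SVP; no lower barrier is named where the two lie within 1.0 kcal/mol; the zero of both barriers is the separated molecules; the numbers compared are barriers at B3LYP-D3(BJ)/def2-SVP in the gas phase; zero-point-corrected means that the zero-point energy of the harmonic vibrations is added to the electronic energy.

In electronic energy the calculation gives 12.5 kcal/mol for the pentafluorophenyl member and 14.2 kcal/mol for the 4-nitrophenyl member: the pentafluorophenyl member has the lower barrier, by 1.7 kcal/mol.

The pentafluorophenyl member comes to a barrier of 13.0 kcal/mol in the zero-point-corrected energy, the 4-nitrophenyl member to one of 14.8 kcal/mol; the gap is 1.8 kcal/mol, and the lower barrier is the pentafluorophenyl member's.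

Going from electronic energy to the zero-point-corrected energy, the barrier of the pentafluorophenyl member moves by +0.5 kcal/mol, that of the 4-nitrophenyl member by +0.6 kcal/mol: the gap (the 4-nitrophenyl member's barrier less the pentafluorophenyl member's) goes from +1.7 kcal/mol to +1.8 kcal/mol and so moves by 0.1 kcal/mol.

Among 52 counted pairs that 61 reactions of the class form, a single barrier moves by a median of 0.5 kcal/mol, the gap of a pair by a median of 0.1 kcal/mol, signs left aside; eight of ten gaps stay within 0.3 kcal/mol; where the gap is called in electronic energy, in 36 pairs, the order holds in the zero-point-corrected energy in 34, turns in none and is too close to call in 2; this pair is one of those counted.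

When a further pair of the class is taken up, take the gap in electronic energy as the estimate of the gap in the zero-point-corrected energy, usually to within 0.3 kcal/mol; against a gap's 0.1 kcal/mol, a barrier's own median move is 0.5 kcal/mol: twice as much or more; none of these numbers says how accurate the harmonic treatment is.

The gap of this pair moves by 0.1 kcal/mol, which lies within the 0.3 kcal/mol that covers eight cases of ten; the pentafluorophenyl member has the lower barrier in electronic energy and in the zero-point-corrected energy alike: the order holds.

How often such an estimate holds was counted on some computed cases of the class; for further cases it may hold less often.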